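Which bonds have to be made and broken in `c1cc(ccc1)-c1c(C)c(cc(C)c1-c1ccccc1)[CH:2]=[O:6].O=[C:5]([C@H]1[N:1](CCC1)/[CH:9]=[CH:8]\C)[OH:3]>>C1CC/[N+:1](=[CH:9]/[C@H:8]([C@@H:2]([OH:6])c2cc(C)c(c(c2C)-c2ccccc2)-c2ccccc2)C)[C@@H]1[C:5]([O-:3])=O`? C2-C8 and O6-H3 form, and H3-O3 breaks. The change drawn is an addition of a proline enamine to an aldehyde.

What sits on the reacting atoms? In the substrate, C2 is the aldehyde carbon, bonded to a benzene ring. The ring carbon beside the one bearing C2 carries a methyl group, and the next ring carbon carries a phenyl group. In the propanal proline enamine, C8 bears a methyl group and is doubly bonded to C9, and C9 is bonded to N1. The proline ring has five atoms. The ring carbon beside N1 holds the acid group, in which C5 is bonded to O3, and O3 to H3.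

The product side needs reading too. C9-C8 drops to a single bond, N1-C9 rises to a double bond, and C2-O6 becomes a single bond. N1 bears a formal positive charge there, O3 a formal negative one.

None of this tells what the saddle point looks like, and that has to be known. How long is the new carbon-carbon contact there, and is H3 closer to O3 or to O6? The transition state has C2-C8 measuring 1.92 Å at the saddle, and H3-O3 at the saddle point, 1.13 Å, is shorter than O6-H3, 1.28 Å.

What do these contacts measure against the finished bonds? The computation yields C2-C8 measuring 1.58 Å in the path's last minimum and O6-H3 at 0.99 Å at the path's product end. The optimised reactant has H3-O3 at 0.98 Å at the start of the path.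

Lengths alone leave open how much bonding each contact carries. Here, bond orders are Wiberg's, taken from GFN2-xTB. The saddle point carries a C2-C8 bond order of 0.46 at the saddle point, beside an O6-H3 bond order of 0.33 and an H3-O3 bond order of 0.50.

What about the carbon-carbon and carbon-nitrogen bonds of the enamine part? They show a C9-C8 bond order of 1.31 and an N1-C9 bond order of 1.46. The aldehyde and the acid group remain to be checked, and there the calculation returns a C2-O6 bond order of 1.33 and an O3-C5 bond order of 1.31.

How high is the saddle point, and what stands behind the figure? A neural network potential named OrbMol v2 yielded both energies and geometries. For the energies, values are gas-phase electronic energy, measured from the complex of the two partners, where nothing else is named. The step has a barrier of 17.2 kcal/mol. The path was traced from a single starting conformer.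

Where does the step finish? The calculation assigns it a 4.6 kcal/mol reaction energy, from start to end of the path. The potential approximates ωB97M-V in def2-TZVPD. A shift fitted to DFT on like steps lowered the energy of the saddle point by three tenths of a kcal/mol.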